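Where on its path does the saddle point lie in this step: `O=[C:9]1[C@@H:10]2[CH:3]=[C:1](c3ccccc3)[C@H:2]([O:7]1)[C:6](C(F)(F)F)=[CH:4]2>>O=[C:9]=[O:7].FC(F)(F)[c:6]1[cH:2][c:1](-c2ccccc2)[cH:3][cH:10][cH:4]1`?

Let us start with the bonds that have to go. C10-C9 breaks and C2-O7 breaks, and the drawing marks no bond as forming between atoms that were apart. Now take the reactant piece by piece. C9 is a carbonyl carbon: it carries a doubly bonded oxygen, and its two other bonds go to O7 and C10. O7 links C9 to C2. So C9 and O7 form a two-atom bridge that spans C10 and C2. Those two carbons are the bridgeheads, and each carries a hydrogen. Two further bridges join them: C3 and C1, linked by a double bond, and C4 and C6, also linked by a double bond. The reactant therefore has three two-atom bridges, and the two carbon bridges make a six-membered carbon ring with C10 and C2. Cut the bridge of C9 and O7 out at both ends and it leaves as carbon dioxide, `O=C=O`, while the carbon ring remains as a benzene ring, `FC(F)(F)c1cccc(-c2ccccc2)c1`.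

As drawn, from left to right, this step is a retro-Diels-Alder loss of carbon dioxide from the bicyclic adduct of a 2-pyrone and an alkyne.

Next, what the reacting atoms bear. C2, the carbon end of C2-O7, has C1 and C6 as neighbours in the ring, and both carry a group: a phenyl group on C1 and a trifluoromethyl group on C6. C10, the ring end of C10-C9, has C3 and C4 as neighbours, and each of these carries a hydrogen. So the groups flank C2, and hydrogens flank C10. In the product, C2 keeps its hydrogen and stands between the two substituted ring carbons, with C10 across the ring from it. C9 keeps its carbonyl oxygen, which becomes one of the two oxygens of carbon dioxide, and O7 is the other. O7-C9 rises to a double bond. C10-C3, C10-C4, C1-C2 and C2-C6 gain double-bond character, and C3-C1 and C4-C6, double as drawn in the reactant, become bonds of the benzene ring. With two bonds breaking in the same step, how far has each come at the saddle point, and where does that place this step among its like?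

Counted from the minimum at the reactant end of the path, the energies are electronic, at B3LYP-D3(BJ)/def2-SVP in the gas phase; how far a bond has come is measured by the share made of its change in Wiberg bond order from end to end of the path. The step has a barrier of 16.2 kcal/mol and a reaction energy of -52.9 kcal/mol. At the saddle point C10-C9 measures 1.79 Å (bond order 0.61) and C2-O7 measures 1.90 Å (bond order 0.46). 41%: so far, on the mean, the two breaking bonds have come at the saddle point; over 372 steps of the class, computed alike, the median is 39%, and the middle eight tenths run from 36% to 41%: this step lies at the upper edge of that span, within a point of its end. Halved at the median of their reaction energies, -53.4 kcal/mol, these steps show a median of 39% at the saddle points of the more downhill half and of 39% in the other half: within a point of each other: in this class the two halves do not part; this step is of the less downhill half. The 167 classes computed alike, cut in three by their median reaction energies: in the most downhill third (-107.9 kcal/mol to -35.0 kcal/mol) the classes' saddle points lie at a median of 26%, in the middle third at 39%, in the third at the uphill end (-7.8 kcal/mol to +38.4 kcal/mol) at 51%; this step's class, at -53.4 kcal/mol, is of the first third; for related steps textbooks know this direction, the more downhill the earlier the saddle point, as the Hammond postulate. Of every 100 steps of this step's class 0 have the bond in C10-C9's place further along at the saddle point, 83 the one in C2-O7's place, and in 17 the two are level or no call can be made; in this step C2-O7 is the further along. In this step's class the bonds have come within 3 points of the class's median in eight of ten or more of the steps: so much to allow for on a next step of the class.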